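`C1CC1[C:1]#[N+:3][O-:6].CC(C)N(C)[C:7]#[N:5]`

C1 carries a three-membered carbon ring and is bonded to N3, which bears O6; the drawing puts a formal plus charge on N3 and a formal minus charge on O6. In the other molecule, C7 stands between N5, to which it is triply bonded, and an amine nitrogen that bears one methyl group and one isopropyl group. The reaction as drawn is `C1CC1[C:1]#[N+:3][O-:6].CC(C)N(C)[C:7]#[N:5]>>CC(C)N(C)[c:7]1[o:6][n:3][c:1](C2CC2)[n:5]1`.

As drawn, from left to right, this step is a 1,3-dipolar cycloaddition of a nitrile oxide to a cyano group.

Which bonds must form? C1-N5 and O6-C7 form, and they join the two molecules. The product holds a five-membered ring of C1, N3, O6, C7 and N5, with the three-membered ring still on C1 and the amine nitrogen still on C7.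

Where do the structures come from? The saddle point and the minima on both sides were optimised at B3LYP-D3(BJ)/def2-SVP, and every other level here is a single point on those structures.

How high is the barrier at the level that found the saddle point? The level is B3LYP-D3(BJ)/def2-SVP in the gas phase, the energies are given in electronic energy and a barrier is counted from the separated molecules, unless something else is named. The calculation arrives at a barrier of 6.4 kcal/mol above the separated molecules, in electronic energy at B3LYP-D3(BJ)/def2-SVP in the gas phase.

What do the other levels give on the same structures? A new functional on the same basis set yields a barrier of 6.8 kcal/mol above the separated molecules, in electronic energy at PBE0-D3(BJ)/def2-SVP//B3LYP-D3(BJ)/def2-SVP in the gas phase. Exchanging the basis set under that functional then yields a barrier of 10.1 kcal/mol above the separated molecules, in electronic energy at PBE0-D3(BJ)/def2-TZVP//B3LYP-D3(BJ)/def2-SVP in the gas phase.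

And the energy between the two sides of the step? The optimised structures give a -65.6 kcal/mol reaction energy between the separate, relaxed molecules of the two sides, in electronic energy at B3LYP-D3(BJ)/def2-SVP in the gas phase. The single point with the new functional returns a -73.7 kcal/mol reaction energy between the separate, relaxed molecules of the two sides, in electronic energy at PBE0-D3(BJ)/def2-SVP//B3LYP-D3(BJ)/def2-SVP in the gas phase. The single point with the exchanged basis set returns a -68.6 kcal/mol reaction energy between the separate, relaxed molecules of the two sides, in electronic energy at PBE0-D3(BJ)/def2-TZVP//B3LYP-D3(BJ)/def2-SVP in the gas phase.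

How far does each single-point barrier stand from the one at the geometry's own level? Take them in the same order. For the first single point, with B3LYP-D3(BJ)/def2-SVP as the reference, PBE0-D3(BJ)/def2-SVP//B3LYP-D3(BJ)/def2-SVP moves the barrier, counted from the separated molecules, by no more than 0.4 kcal/mol, in electronic energy in the gas phase: the two values count as about the same. For the second, with B3LYP-D3(BJ)/def2-SVP as the reference, PBE0-D3(BJ)/def2-TZVP//B3LYP-D3(BJ)/def2-SVP gives a barrier, counted from the separated molecules, that is 3.7 kcal/mol higher, in electronic energy in the gas phase.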